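`CO[C:5](C)=[C:2]=O.FC[CH:3]=[O:8]>>CO[C@@:5]1(C)[C:2](=O)[O:8][C@@H:3]1CF`

`CC(C)[C:5](C)=[C:2]=O.FC[CH:3]=[O:8]>>CC(C)[C@@:5]1(C)[C:2](=O)[O:8][C@@H:3]1CF`

Each of the two reactions drawn here, read from left to right, is a [2+2] cycloaddition of a ketene with a carbonyl compound to a beta-lactone.

Same in both: the partner is fluoroacetaldehyde, with C3 as its aldehyde carbon, O8 as its carbonyl oxygen and a fluoromethyl group on C3. Same too is the ketene core: C2 is the central ketene carbon, carrying its own oxygen and double-bonded to C5, and C5 bears a methyl group. Two bonds form in each reaction: C5-C3 and C2-O8. No bond breaks outright. C5-C2 drops to a single bond, and C3-O8 drops to a single bond. The one change is the second group on C5: the methoxy member has a methoxy group there, joined through its oxygen, and the isopropyl member has an isopropyl group, joined through its central carbon. That group stands directly on a reacting atom: C5 is one end of the new C5-C3 bond. Each product is a four-membered ring of three carbons and one oxygen. Going round it, for the methoxy member and the isopropyl member alike: C2, now a lactone carbonyl carbon, then O8, then C3 with its hydrogen and fluoromethyl group, then C5 with its methyl and the varied group, and back to C2.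

Every barrier below is an electronic energy in the gas phase; gaps of 1.0 kcal/mol or less are left uncalled; the two barriers have one kind of zero: the separated molecules; both levels are asked on one set of geometries, optimised at B3LYP-D3(BJ)/def2-SVP.

At M06-2X/def2-TZVP, the methoxy member has a barrier of 16.0 kcal/mol and the isopropyl member one of 24.2 kcal/mol, a gap of 8.2 kcal/mol with the methoxy member as the lower.

For the methoxy member the barrier at ωB97M-V/def2-TZVP is 14.8 kcal/mol, for the isopropyl member it is 23.0 kcal/mol, a gap of 8.2 kcal/mol with the methoxy member as the lower.

The change from M06-2X/def2-TZVP to ωB97M-V/def2-TZVP moves the methoxy member's barrier by -1.2 kcal/mol and the isopropyl member's by -1.2 kcal/mol; the gap, the isopropyl member's barrier less the methoxy member's, stays at +8.2 kcal/mol: no move, to the tenth.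

Across 461 counted pairs of 357 reactions in this class, by size, the median move is 1.0 kcal/mol for a barrier and 0.2 kcal/mol for a gap, and eight gaps of ten move by 0.6 kcal/mol or less; where the gap is called at M06-2X/def2-TZVP, in 335 pairs, the order holds at ωB97M-V/def2-TZVP in 322, turns in none and is too close to call in 13; this pair is one of those counted.

Turning to a further pair of the class, the gap at ωB97M-V/def2-TZVP is usually found within 0.6 kcal/mol of the gap at M06-2X/def2-TZVP; against a gap's 0.2 kcal/mol, a barrier's own median move is 1.0 kcal/mol: twice as much or more; what is counted is how the change of level carries through a pair, not the error of either level.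

Here the gap moves by 0.0 kcal/mol and so lies within the 0.6 kcal/mol that eight of ten keep; the order of the two holds, with the methoxy member the lower at M06-2X/def2-TZVP as at ωB97M-V/def2-TZVP.

How often such an estimate holds was counted on some computed cases of the class; for further cases it may hold less often.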